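Start with what hangs on the ring in `O=[S:8]1(=O)[CH2:6][CH:3]=[C:7](c2ccc(Br)cc2)[CH2:2]1`. It is a five-membered ring of one sulfur atom and four carbons, and the sulfur carries two oxygens. S8 has a methylene carbon on either side of it, C2 and C6. C2 is joined to C7, and C7 carries the benzene ring that bears the bromine, with the bromine at the far end of that ring. C6 is joined to C3, which carries a single hydrogen. C3 and C7 share the ring's only double bond.

The step drawn here, read from left to right, is a cheletropic loss of sulfur dioxide from a 3-sulfolene to a diene.

On the right of the arrow stand `[CH2:6]=[CH:3][C:7](=[CH2:2])c1ccc(Br)cc1` and `O=[S:8]=O`. Compare the two sides and the changes are plain: C6-S8 and C2-S8 break, C3-C7 drops to a single bond, and C6-C3 and C7-C2 each rise to a double bond. C2 and C6 end up as the two outer carbons of the diene, and C3 and C7 become its inner pair. Both oxygens stay on sulfur.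

What would a chemist make of that before any calculation? The forecaster reasoned that both carbon-sulfur bonds would go in one event through a single transition state. It reasoned that cutting only one of them would leave a high-energy open-chain species with no reason to persist. The path should therefore have no intermediate and should run in one stage. The forecaster thought the aryl group on C7 would decide which bond gives way sooner. Loosening C6-S8 would leave an allyl unit running C6-C3-C7 and would put its end on C7, where the aryl ring could spread the developing electron density. Loosening C2-S8 would put the aryl group on the middle carbon of the C2-C7-C3 allyl unit, which should help far less. The forecaster concluded that C6-S8 should stretch sooner, with C2-S8 following. The forecaster also expected the transition state to sit at the centre of the bond changes. It guessed a height for the barrier as well.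

Now follow the atoms along the path. By bond order is meant the Wiberg bond order in the IAO basis. The lengths of the two bonds to sulfur and their bond orders are the things to watch. For the energies along the way, barriers are counted from the minimum at the reactant end of the path; unless something else is named they are given in electronic energy, in the gas phase, at B3LYP-D3(BJ)/def2-SVP. Around the sulfur and its two methylene neighbours, 3% into the stretch of the path in which the bonds change, the electronic energy at B3LYP-D3(BJ)/def2-SVP in the gas phase stands at 6.5 kcal/mol above the minimum at the reactant end of the path; C6-S8 is 1.90 Å long (bond order 0.69), C2-S8 is 1.86 Å long (0.71).

Is there any resting place along the way, some intermediate to stop at? The blind forecast that the path would run in one stage holds: the path has a single stage.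

Where, then, does the top of the climb lie? The transition state comes at 49% of the stretch of the path in which the bonds change. Back at the sulfur, 49% into the stretch of the path in which the bonds change, the electronic energy at B3LYP-D3(BJ)/def2-SVP in the gas phase stands at 20.0 kcal/mol above the minimum at the reactant end of the path; C6-S8 is 2.44 Å long (bond order 0.28), C2-S8 is 2.16 Å long (0.44). At 49% of that stretch the path is not yet at its end: the energy there lies 18.9 kcal/mol above the minimum at the product end of the path. For the step as drawn, the calculation finds a 1.1 kcal/mol reaction energy in electronic energy between the minima at the two ends of the path at B3LYP-D3(BJ)/def2-SVP in the gas phase.

And how far have the bond changes come at the transition state? The blind forecast that the transition state would be central holds: judged by how far the bond changes have come, the transition state is central.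

Do the two bonds to sulfur go one after the other? At the transition state, C6-S8 is further along than C2-S8. C6-S8 is half changed at 41% of the stretch of the path in which the bonds change, and C2-S8 is half changed at 53% of that stretch. On the sequence of the two, the blind forecast that C6-S8 would change before C2-S8 along the path has the numbers leaning in its favour: they put C6-S8 ahead, though not by enough on every measure for a firm call.

How high is the climb to the transition state? The calculation gives a barrier of 20.0 kcal/mol in electronic energy above the minimum at the reactant end of the path at B3LYP-D3(BJ)/def2-SVP in the gas phase. Beside it stands a barrier of 33.7 kcal/mol in electronic energy above the minimum at the reactant end of the path at ωB97M-V/def2-TZVP//B3LYP-D3(BJ)/def2-SVP in the gas phase. For the height of the climb, the blind forecast of 34.0 kcal/mol for the barrier in electronic energy above the minimum at the reactant end of the path at B3LYP-D3(BJ)/def2-SVP in the gas phase lies 14.0 kcal/mol over the calculated value. For steps of this kind the more reliable ωB97M-V/def2-TZVP puts the reaction energy about 13 kcal/mol higher than B3LYP-D3(BJ)/def2-SVP does, which would make it about +14 kcal/mol for this step.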